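In the substrate `O[c:9]1c(Cl)cc[c:8](OCCCOc2ccc(-n3cccc3)cc2)[cH:1]1`, C1 carries a hydrogen and stands between C9, which bears the hydroxyl group, and C8, which bears the alkoxy chain. The chlorine sits on the ring carbon next to C9. The methyl radical `[CH3:7]` supplies C7. As drawn, the step is `O[c:9]1c(Cl)cc[c:8](OCCCOc2ccc(-n3cccc3)cc2)[cH:1]1.[CH3:7]>>O[C:9]1=C(Cl)C=C[C:8](OCCCOc2ccc(-n3cccc3)cc2)[C@H:1]1[CH3:7]`. In kind, the step is an addition of a small carbon radical to a carbon of a six-membered aromatic ring. C1-C7 forms, while C1-C8 and C9-C1 drop to single bonds in the product.

The forecaster reasoned that the step would give up the intact aromatic ring and gain a carbon-carbon sigma bond. It expected an exothermic step with an early transition state. The forecaster thought the oxygen lone pairs should stabilise the radical developing over C8 and C9 and lower the barrier a little. It reasoned that the mildly nucleophilic methyl radical would find little polar help in an electron-rich ring. It judged that the position between two oxygen substituents would add a small penalty. It concluded that these effects would nearly cancel and leave a slight net lowering from a barrier like that of methyl addition to benzene. The forecaster inferred that the forming bond would remain long in an early transition state.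

The reactant shows C1-C8 at 1.39 Å at the reactant end of the path and C9-C1 at 1.38 Å at the reactant end of the path. The optimised transition state has C1-C7 at 2.19 Å at the transition state, beside C1-C8 at 1.41 Å at the transition state and C9-C1 at 1.41 Å at the transition state. The forecast of 2.28 Å for C1-C7 came out 0.09 Å too long. The product has C1-C7 at 1.54 Å at the product end of the path, with C1-C8 at 1.50 Å at the product end of the path and C9-C1 at 1.50 Å at the product end of the path.

On the energies, the zero is the separated molecules, the scale gas-phase electronic energy, unless said otherwise. The source of geometries and energies is the neural network potential OrbMol v2. The step has a barrier that comes to 6.0 kcal/mol. The blind forecast of 8.5 kcal/mol for the barrier came out 2.5 kcal/mol too high. For the whole step the calculation gives a reaction energy that comes to -21.4 kcal/mol between the separate, relaxed molecules of the two sides. Only one starting conformer was followed. The potential learned to reproduce ωB97M-V/def2-TZVPD energies and forces. The energy of the separated reactants was raised by four tenths of a kcal/mol, a correction fitted to DFT on steps of this kind.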